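How high is the barrier in `C/[CH:9]=[CH:8]/[CH2:3][O:7]/[CH:5]=[CH:6]/c1ccc(C#N)cc1>>C[C@H:9]([CH:8]=[CH2:3])[C@@H:6](c1ccc(C#N)cc1)[CH:5]=[O:7]`, and what does its transition state look like?

On seeing these structures the forecaster thought of a single cyclic reorganisation of six atoms. That is a good place for us to begin too, so let us go through the drawing slowly.

The step drawn here, read from left to right, is a Claisen-type [3,3]-sigmatropic rearrangement of an allyl vinyl or allyl aryl ether, sulfide or amine.

Read along the chain of the reactant. A methyl group stands on C9, and C9 is double-bonded to C8. C8 is joined to C3, a methylene carbon, and C3 is joined to the ether oxygen O7. O7 is joined to C5, C5 is double-bonded to C6, and C6 carries a para-cyanophenyl group. Now look at the product. C6-C9 forms and O7-C3 breaks. C5-O7 rises to a double bond, which gives the aldehyde, and C3-C8 rises to a double bond, which gives the terminal vinyl group. C6-C5 and C8-C9 each drop to a single bond. The reacting atoms form a ring of six atoms, and on this path that ring is a boat, lying roughly as in the boat form of cyclohexane.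

Now follow the forecast, which came from the structures alone. The forecaster reasoned that the aryl group on C6 would help the vinyl ether part take on radical-like or polarised character. The forecaster thought that the cyano-bearing ring would stabilise the negative charge growing on the oxygen-bearing fragment. These two effects should lower the barrier somewhat below that of the unsubstituted parent. The forecaster expected the boat to cost extra energy because the two allylic fragments would eclipse. That cost should push the barrier back up. The forecaster judged that these opposing pulls would fix its figure for the barrier.

The geometry came next in its thinking. The methyl group and the aryl group sit on the two carbons that become bonded. The forecaster expected them to lengthen C6-C9 at the transition state and to leave O7-C3 relatively unaffected. The forecaster reasoned that the shift would be nearly synchronous, with breaking slightly ahead of forming. It concluded that C6-C9 would be the longer of the two distances. The forecaster also concluded that the transition state would lie near the midpoint of the path.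

Now we can turn to the calculation, and we begin with your question about height. Here the level is ωB97M-V/def2-TZVP//B3LYP-D3(BJ)/def2-SVP in the gas phase, energies are told in free energy (low modes after Grimme, 1 M) and a barrier is measured from the minimum at the reactant end of the path, save where something else is named. The barrier in free energy (low modes after Grimme, 1 M) above the minimum at the reactant end of the path in the gas phase, always with the saddle point and the minima on both sides as optimised at B3LYP-D3(BJ)/def2-SVP, comes to 26.0 kcal/mol at B3LYP-D3(BJ)/def2-SVP, 25.0 kcal/mol at B3LYP-D3(BJ)/6-31G(d), 33.0 kcal/mol at M06-2X/6-311+G(d,p), 30.8 kcal/mol at ωB97X-D/6-311+G(d,p) and 32.9 kcal/mol at ωB97M-V/def2-TZVP. The blind forecast of 32.0 kcal/mol for the barrier in free energy (low modes after Grimme, 1 M) above the minimum at the reactant end of the path at ωB97M-V/def2-TZVP//B3LYP-D3(BJ)/def2-SVP in the gas phase was 0.9 kcal/mol too low, which counts as a hit.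

The step as a whole comes with a -11.5 kcal/mol reaction energy in free energy (low modes after Grimme, 1 M) between the minima at the two ends of the path at ωB97M-V/def2-TZVP//B3LYP-D3(BJ)/def2-SVP in the gas phase.

What does a surrounding medium do? The barrier, counted from the reactant at its lowest located minimum, falls by 1.6 kcal/mol on the way from the gas phase into a conductor-like polarizable continuum model of acetonitrile, at B3LYP-D3(BJ)/def2-SVP, in electronic energy. For the other end of the range, the barrier, counted from the reactant at its lowest located minimum, moves by 0.1 kcal/mol on the way from the gas phase into the SMD (solvation model based on density) continuum model of toluene, at B3LYP-D3(BJ)/def2-SVP, in electronic energy: the two values count as about the same.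

Your second question concerns the structure, so let us take the carbon-oxygen bond that breaks. The ether has O7-C3 measuring 1.43 Å at the reactant end of the path. Next comes O7-C3 measuring 2.11 Å at the transition state. The forecast of 2.15 Å for O7-C3 was 0.04 Å too long, which counts as a hit.

Now the carbon-carbon bond that is being made, which shows C6-C9 measuring 2.52 Å. The forecast of 2.35 Å for C6-C9 was 0.17 Å too short. That bond then settles to C6-C9 measuring 1.56 Å at the product end of the path.

Distances are one view, and bond orders are another. Charges are IAO charges and bond orders are Wiberg bond orders in the IAO basis, at B3LYP-D3(BJ)/def2-SVP. The two bonds that form and break show C6-C9 with a bond order of 0.23 at the transition state and O7-C3 with a bond order of 0.29. Around C5 stand C5-O7 with a bond order of 1.51 and C6-C5 with a bond order of 1.38. Around C8 stand C3-C8 with a bond order of 1.47 and C8-C9 with a bond order of 1.48.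

That leaves the look of the whole path. Along the path the bonds change in one stage. At the transition state, C6-C9 is less advanced than O7-C3. C6-C9 has made 24% of its change in bond order at the transition state, and O7-C3 has made 69% of its change in bond order. Breaking is thus further ahead of forming than in the nearly synchronous shift that the forecaster expected. On average the two forming and breaking bonds stand at 47% of their change in bond order. The blind forecast that the transition state would be central holds: the transition state is central.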